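`COC(=O)[C:6]1=[C:10](C(F)F)[N:1](C)[C:2](=[O:7])[C:5]1=[O:3]`

Three groups can be read straight off the ring in this step: a methyl ester on C6, a difluoromethyl group on C10 and a methyl group on N1, all in place in the labelled reaction `COC(=O)[C:6]1=[C:10](C(F)F)[N:1](C)[C:2](=[O:7])[C:5]1=[O:3]>>COC(=O)[C:6](/[C:10](C(F)F)=[N:1]/C)=[C:5]=[O:3].[C-:2]#[O+:7]`. The step drawn here, read from left to right, is a loss of carbon monoxide from a pyrrole-2,3-dione to an imidoylketene.

The left side holds a single molecule, `COC(=O)[C:6]1=[C:10](C(F)F)[N:1](C)[C:2](=[O:7])[C:5]1=[O:3]`, with a five-membered ring made of C6, C10, N1, C2 and C5. Its two ring carbonyl groups stand side by side: C2 carries O7 and is bonded to N1, while C5 carries O3 and is bonded to C6. C6 and C10 share the carbon-carbon double bond of the ring. The right side holds two molecules. One is the open chain `C/N=C(/C(=C=O)C(=O)OC)C(F)F`, and the other is `[C-:2]#[O+:7]`, made up of C2 and O7.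

Two bonds break, N1-C2 and C2-C5, and C2 is the atom common to both. No bond forms between atoms that are apart on the left side; the new double bonds lie between atoms already joined. N1-C10 rises to a double bond. C5-C6 rises to a double bond. C6-C10 drops to a single bond. C2-O7 is drawn double on the left and triple on the right, with a formal negative charge on C2 and a formal positive charge on O7. In the open chain, C10 carries the difluoromethyl group and N1 carries its methyl group. C6 carries the methyl ester, and C5 has just two neighbours, C6 and O3, with a double bond to each.

The geometries come from B3LYP-D3(BJ)/def2-SVP and stay the same at both levels; the energies are electronic, in the gas phase; a reaction energy is the difference between the separate, relaxed molecules of the two sides. This step's reaction energy reads 39.9 kcal/mol at B3LYP-D3(BJ)/def2-SVP and 30.9 kcal/mol at B3LYP-D3(BJ)/def2-TZVP: the reaction energy shifts by -9.0 kcal/mol. Over 226 counted steps of this class, the shift has a median of -9.1 kcal/mol, eight of ten from -9.6 kcal/mol to -8.5 kcal/mol; among those counted, this step lies inside that span. Given a further step of the class, the estimate of the reaction energy at B3LYP-D3(BJ)/def2-TZVP is the value at B3LYP-D3(BJ)/def2-SVP less 9.1 kcal/mol, allowing 0.6 kcal/mol, that span's farthest reach from its median; what the margin covers is the shift's spread among the counted steps, not the error of either level. Worked on this step, 39.9 kcal/mol less 9.1 kcal/mol makes 30.8 kcal/mol; at B3LYP-D3(BJ)/def2-TZVP the calculation gives 30.9 kcal/mol, 0.1 kcal/mol away, inside the margin.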